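Which bonds have to be made and broken in `C/[N:9]=[C:2](\c1ccc(F)cc1)[O:8][C:1](C)=O>>C[N:9]([C:2](c1ccc(F)cc1)=[O:8])[C:1](C)=O`? N9-C1 has to be made, and O8-C1 has to be broken. The step drawn here, read from left to right, is a Mumm rearrangement.

You can read the reactant outward from its centre, C2. This carbon carries a benzene ring with a fluorine atom para to the point of attachment. It also has a double bond to N9 and a single bond to O8, which means C2 links the two heteroatoms of the step. What does N9 carry besides C2? A methyl group, and no other substituent. And what does O8 carry? C1, the carbon of an acetyl group, which has a methyl group and a carbonyl oxygen of its own. O8 therefore bridges C2 and C1. N9 and C1 have no bond between them in the reactant: the connection between them runs through C2 and O8.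

Now for the changes, which involve four bonds. N9-C1 forms and O8-C1 breaks, so the acetyl group passes from O8 to N9. C2-O8 rises to a double bond, and C2-N9 drops to a single bond. No atom is gained or lost, so the two sides are isomers.

What is new in the product, `C[C:1](=O)[N:9](C)[C:2](=[O:8])c1ccc(F)cc1`? N9 now bears three carbons: its methyl group, C2 and C1. O8 is now a carbonyl oxygen on C2. The result is an imide, with two carbonyl groups on one nitrogen.

The geometries come from B3LYP-D3(BJ)/def2-SVP; the barriers, electronic energies in the gas phase, count from the reactant at its lowest located minimum. From M06-2X/def2-TZVP to ωB97M-V/def2-TZVP this step's barrier goes from 21.6 kcal/mol to 19.6 kcal/mol: by -2.0 kcal/mol. Eight of ten of the 96 steps of its class computed alike show a move between -2.9 kcal/mol and -2.1 kcal/mol, with a median of -2.5 kcal/mol: this step lies over the upper end of that span. Add the class's median to a barrier at M06-2X/def2-TZVP: in eight of ten or more of these steps the sum lay within 0.4 kcal/mol of the barrier at ωB97M-V/def2-TZVP; on a next step of the class allow for as much. For this step the sum did not come within the allowance: 19.1 kcal/mol, 0.5 kcal/mol from its barrier at ωB97M-V/def2-TZVP; without the median added the miss is 2.0 kcal/mol; this step is itself among the 96 steps counted.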